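I start with `O(C)c1c[c:1](Cl)[c:2](-[c:5]2[cH:4]cc([n:8]2-[c:7]2c(cc(C(=O)N)cc2)C)CCC(=O)O)[cH:3]c1`, case A. A benzene ring with a chlorine and a methoxy group joins a pyrrole ring through the single bond C5-C2. The pyrrole nitrogen N8 carries a second benzene ring with a methyl group and an amide, and a pyrrole carbon carries a propanoic acid chain. Then I draw `n1[cH:16][c:18]([c:15]([C:13]#N)cc1N1CCCCCC1)-[c:14]1[cH:17]ccc(Cl)[c:9]1[Cl:11]`, case B. A pyridine ring with an azepane ring joins a benzene ring with two chlorines through the single bond C18-C14.

The source of the energies and coordinates is the neural network potential OrbMol v2. I compare the two drawings first. In each the step is the passage of two joined aromatic rings through one plane. In both, a benzene ring is one partner and a nitrogen ring the other. The nitrogen ring differs: pyrrole in case A, pyridine in case B. In case A the ring nitrogen N8 is bonded to C5 itself. In case B the pyridine nitrogen is bonded to C16, one atom away from C18.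

I take the pyrrole compound. Around C5-C2 of case A, C4 bears a hydrogen, N8 bears an aryl ring, C3 bears a hydrogen and C1 bears a chlorine. Going through the plane brings N8 of case A past C3 and C4 past C1. I follow the edge with the hydrogen on C3. Where N8 of case A passes C3, the nearest approach is C7···H3 at 2.18 Å. At the transition state the twist of one ring against the other of case A comes to 7°; it is about 65° in the first minimum and about 55° in the second minimum.

I turn to the pyridine compound. Next to the axis of case B, C15 bears a cyano group, C16 bears a hydrogen, C9 bears a chlorine and C17 bears a hydrogen. In the flat form of case B C15 lines up with C17, and C16 with C9. I check each edge in turn. On the edge where C15 of case B faces C17, the closest contact at the transition state is C13···H17 at 2.03 Å. Where C16 of case B passes C9, H16···Cl11 closes to 2.22 Å in the transition structure. The angle between the two ring planes of case B reads 0° at the transition state, against about 60° in the first minimum and about 60° in the second minimum. C18-C14 of case B is 1.48 Å in the first minimum, 1.51 Å at the saddle point and 1.48 Å in the second minimum. The angle C18-C14-C17 of case B reads 118° at the saddle, against 120° in the first minimum and 120° in the second minimum.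

Which barrier is higher? The measure is gas-phase electronic energy, from the starting form. I write down a climb of 8.2 kcal/mol to the saddle point for case A, and beside it a barrier of 14.0 kcal/mol for case B. Each barrier comes from one starting conformer only. I check the ends of both paths. The end of case A lies at 0.1 kcal/mol against the start, which counts as level. The end of case B lies at 0.1 kcal/mol against the start, which counts as level. One transition state was located for each molecule, and others may exist. I set the two climbs side by side. The barrier of case B is 5.8 kcal/mol higher than that of case A. I keep the acid chain, the amide and the azepane ring in view. The molecules differ in more than the groups next to the axis. One note on my numbers remains. The potential imitates ωB97M-V/def2-TZVPD.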